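How much of the new ring has to exist at the top of the path, and what does reaching that point cost?

Nothing can be judged before the structures are on the table. The step as drawn is `FC(F)(F)c1ccc([C:8]#[N+:9][CH2-:6])cc1.[CH2:3]=[O:4]>>FC(F)(F)c1ccc([C:8]2=[N:9][CH2:6][O:4][CH2:3]2)cc1`. As drawn, from left to right, this step is a 1,3-dipolar cycloaddition of a nitrile ylide to a carbonyl group. Partner A is `[CH2-:6][N+:9]#[C:8]c1ccc(C(F)(F)F)cc1`, which bears C6, C8 and N9, and partner B is `[CH2:3]=[O:4]`, which bears C3 and O4.

Take the atoms one by one. C8 carries the benzene ring, and that ring carries the trifluoromethyl group. N9 bears the formal positive charge, and C6, a methylene end, bears the formal negative charge. In partner B, C3 is doubly bonded to O4. Two bonds must form, C8-C3 and C6-O4, while C3-O4 drops to a single bond and C8-N9 drops from a triple to a double bond. The product holds a five-membered ring. What has to be known now? How close do the reacting atoms stand at the saddle point, and do the two new bonds share the work evenly?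

The optimised transition state has lengths of 2.16 Å for C8-C3 and 2.50 Å for C6-O4 at the transition state. A distance needs a yardstick. Beside these stand a C8-C3 distance of 1.52 Å at the product end of the path and a C6-O4 distance of 1.43 Å.

Distances leave the electrons out of account, and bond orders bring them in. Charges are IAO charges and bond orders are Wiberg bond orders in the IAO basis, at B3LYP-D3(BJ)/def2-SVP. How much bonding exists at the saddle point? The bond order of C6-O4 at the transition state, 0.15, is smaller than that of C8-C3, 0.35. The two forming bonds have made 21% of their change in bond order on average at the transition state. And the bonds already in place, C3-O4 and C6-N9? This structure has a C3-O4 bond order of 1.67 and a C6-N9 bond order of 1.60. Where between the two ends of the path does it lie? This is an early transition state.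

A sceptic asks next which partner supplies the electrons. Partner A has given up 0.26 e of charge at the transition state, and partner B has taken up 0.26 e of charge at the transition state. Which pairing of frontier orbitals stands closer? The gap from the HOMO of partner A to the LUMO of partner B at B3LYP-D3(BJ)/def2-SVP, 4.5 eV, is smaller than the gap from the HOMO of partner B to the LUMO of partner A at B3LYP-D3(BJ)/def2-SVP, 5.3 eV. Is the structure a genuine saddle point? The calculation finds a single imaginary frequency of 192i cm-1.

Only now comes the cost. The level is ωB97M-V/def2-TZVP//B3LYP-D3(BJ)/def2-SVP in the gas phase, the energies are given in electronic energy and a barrier is counted from the complex of the two partners, unless something else is named. How high is the climb from the complex? The computed answer is a 2.8 kcal/mol barrier in electronic energy above the complex of the two partners at ωB97M-V/def2-TZVP//B3LYP-D3(BJ)/def2-SVP in the gas phase. How much does that height depend on the method? In the calculation, level after level on the same structures (the saddle point and the minima on both sides, from B3LYP-D3(BJ)/def2-SVP), the barrier in electronic energy above the complex of the two partners in the gas phase reads 2.0 kcal/mol at B3LYP-D3(BJ)/def2-SVP, 2.4 kcal/mol at B3LYP/6-31G(d), 1.1 kcal/mol at B3LYP-D3(BJ)/6-31G(d), 2.9 kcal/mol at ωB97X-D/def2-SVP and 2.8 kcal/mol at ωB97M-V/def2-TZVP. And where does the step end? Last comes a reaction energy that comes to -62.5 kcal/mol in electronic energy between the minima at the two ends of the path at ωB97M-V/def2-TZVP//B3LYP-D3(BJ)/def2-SVP in the gas phase.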